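`Cl[C:5]#[N+:4][N-:2]c1ccccc1.C[C:8]#[CH:7]>>C[c:8]1[c:5](Cl)[n:4][n:2](-c2ccccc2)[cH:7]1`

`Cl[C:5]#[N+:4][N-:2]c1ccccc1.CS[C:8]#[CH:7]>>CS[c:8]1[c:5](Cl)[n:4][n:2](-c2ccccc2)[cH:7]1`

The two reactions drawn here belong to one class: read from left to right, each is a 1,3-dipolar cycloaddition of a nitrile imine to an alkyne.

In both the methyl member and the methylthio member the dipole is the same nitrile imine, `Cl[C:5]#[N+:4][N-:2]c1ccccc1`: a chain of three atoms, C5, N4 and N2, with a chlorine on C5, a phenyl ring on N2, a formal positive charge on N4 and a formal negative charge on N2. Its partner in each member is a terminal alkyne, whose triple bond joins C7, which carries hydrogen, to C8. Two bonds form, between the same atoms in each member: C5-C8 and N2-C7. No bond breaks as drawn. C5-N4 and C8-C7, triple bonds in the drawn reactants, are ring bonds in the drawn products, which carry no formal charges.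

The one group that is changed is the substituent on C8: a methyl group in the methyl member, `[CH:7]#[C:8]C`, and a methylthio group, attached through sulfur, in the methylthio member, `[CH:7]#[C:8]SC`. It stands directly on a reacting atom, C8, one end of the new bond C5-C8.

The products are pyrazoles, with a five-membered ring that runs N2, N4, C5, C8, C7 and carries the phenyl ring on N2, chlorine on C5 and hydrogen on C7: `Cc1cn(-c2ccccc2)nc1Cl` from the methyl member and `CSc1cn(-c2ccccc2)nc1Cl` from the methylthio member.

No lower barrier is named where the two lie within 1.0 kcal/mol; all barriers here are electronic energies in the gas phase; one set of geometries, from B3LYP-D3(BJ)/def2-SVP, serves both levels; both members' barriers are counted from the separated molecules.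

At M06-2X/def2-TZVP one finds a barrier of 8.1 kcal/mol for the methyl member and of 6.0 kcal/mol for the methylthio member; between the two lies a gap of 2.1 kcal/mol, the methylthio member being the lower.

At ωB97M-V/def2-TZVP the calculation gives 6.6 kcal/mol for the methyl member and 4.3 kcal/mol for the methylthio member: the two lie 2.3 kcal/mol apart, and the methylthio member has the lower barrier.

From M06-2X/def2-TZVP to ωB97M-V/def2-TZVP the methyl member's barrier moves by -1.5 kcal/mol and the methylthio member's by -1.7 kcal/mol: the gap (the methylthio member's barrier less the methyl member's) goes from -2.1 kcal/mol to -2.3 kcal/mol and so moves by 0.2 kcal/mol.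

With 134 pairs of 152 reactions of this class counted, the sizes of the moves have these medians: 1.5 kcal/mol for a barrier, 0.2 kcal/mol for a gap; for eight of ten gaps the move is 0.5 kcal/mol or less; 79 of the pairs have a gap that is called at M06-2X/def2-TZVP: at ωB97M-V/def2-TZVP the order is kept in 73 of these, turned round in none and too close to call in 6; this pair is among those counted.

As for a further pair of this class, what the gap is at M06-2X/def2-TZVP serves as the estimate at ωB97M-V/def2-TZVP, and eight of ten stay within 0.5 kcal/mol of that; a barrier by itself moves by 1.5 kcal/mol in the median, at least twice as far as a gap (0.2 kcal/mol); what is counted is what the change of level does to a pair's gap, not the error of either level.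

This pair's gap moves by 0.2 kcal/mol, within the allowance of 0.5 kcal/mol; the pair's order holds: the methylthio member has the lower barrier at M06-2X/def2-TZVP and at ωB97M-V/def2-TZVP.

How often such an estimate holds was counted on some computed cases of the class; for further cases it may hold less often.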